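I start with the ring of six atoms in which the bonds change, and I read it off the drawn reaction: `CO[C:8]([CH:3]=[CH2:9])=[CH2:2].FC(F)[CH:7]=[O:6]>>CO[C:8]1=[CH:3][CH2:9][C@H:7](C(F)F)[O:6][CH2:2]1`. The ring runs C2, C8, C3, C9, C7, O6 and back to C2. C8 carries the methoxy group. C7 carries the difluoromethyl group. C9-C7 forms. C2-O6 forms. C7-O6 drops to a single bond. C9-C3 drops to a single bond, and so does C8-C2. C3-C8 rises to a double bond. The step drawn here, read from left to right, is a hetero-Diels-Alder reaction of a diene with a heterodienophile. The transition state is endo, with difluoromethyl as the reference group.

Now my questions. How high is the barrier of this one saddle point? Which kind of energy am I quoting? From which zero do I count? I fix the convention here: unless the sentence names something else, read every energy as electronic energy at ωB97M-V/def2-TZVP on geometries from B3LYP-D3(BJ)/def2-SVP in the gas phase and every barrier as measured from the separated molecules.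

I begin with the bare electronic energy, and the calculation gives a 23.7 kcal/mol barrier above the separated molecules, in electronic energy at ωB97M-V/def2-TZVP//B3LYP-D3(BJ)/def2-SVP in the gas phase. I take zero-point energy on board and write down a 25.5 kcal/mol barrier above the separated molecules, in electronic energy with zero-point energy at ωB97M-V/def2-TZVP//B3LYP-D3(BJ)/def2-SVP in the gas phase.

Enthalpy is my next stop. The enthalpy of activation is the heat content of the transition state minus that of the starting molecules. For this step I get a 24.6 kcal/mol barrier above the separated molecules, in enthalpy at ωB97M-V/def2-TZVP//B3LYP-D3(BJ)/def2-SVP in the gas phase.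

Free energy comes next, and I note a 38.6 kcal/mol barrier above the separated molecules, in free energy (harmonic, 1 atm) at ωB97M-V/def2-TZVP//B3LYP-D3(BJ)/def2-SVP in the gas phase. I treat the low modes separately and arrive at a 39.3 kcal/mol barrier above the separated molecules, in free energy (low modes after Grimme, 1 atm) at ωB97M-V/def2-TZVP//B3LYP-D3(BJ)/def2-SVP in the gas phase. I switch the standard state and reach a 37.4 kcal/mol barrier above the separated molecules, in free energy (low modes after Grimme, 1 M) at ωB97M-V/def2-TZVP//B3LYP-D3(BJ)/def2-SVP in the gas phase. The harmonic treatment in that standard state stands at a 36.7 kcal/mol barrier above the separated molecules, in free energy (harmonic, 1 M) at ωB97M-V/def2-TZVP//B3LYP-D3(BJ)/def2-SVP in the gas phase.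

One choice remains: the starting point. I move the zero to the complex of the two partners, and there I find a 26.4 kcal/mol barrier above the complex of the two partners, in electronic energy at ωB97M-V/def2-TZVP//B3LYP-D3(BJ)/def2-SVP in the gas phase. Keeping that zero, I also write down a 29.6 kcal/mol barrier above the complex of the two partners, in free energy (low modes after Grimme, 1 M) at ωB97M-V/def2-TZVP//B3LYP-D3(BJ)/def2-SVP in the gas phase.

How far apart do the two zeros lie? Counted from the complex of the two partners the barrier in electronic energy at B3LYP-D3(BJ)/def2-SVP in the gas phase is 4.8 kcal/mol higher than counted from the separated molecules. One caution: in a basis of this size each partner borrows the other's basis functions once the two are close, which lowers the complex and the transition state by a few kcal/mol against the separated molecules (basis-set superposition).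

Where does the step lead? The path has a -19.9 kcal/mol reaction energy between the minima at the two ends of the path, in electronic energy at B3LYP-D3(BJ)/def2-SVP in the gas phase. The step ends with a -21.1 kcal/mol reaction energy between the minima at the two ends of the path, in electronic energy at ωB97M-V/def2-TZVP//B3LYP-D3(BJ)/def2-SVP in the gas phase.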